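`C[SiH:3](C)[C:9](c1cccc(Cl)c1)=[O:4]`

On the left, the silicon atom Si3 carries two methyl groups and one hydrogen and is bonded directly to the carbonyl carbon C9, which also bears the doubly bonded oxygen O4 and an aromatic ring with a chlorine meta to the point of attachment: `C[SiH:3](C)[C:9](c1cccc(Cl)c1)=[O:4]>>C[SiH:3](C)[O:4][C:9]c1cccc(Cl)c1`. The step drawn here, read from left to right, is a 1,2-shift of silicon from carbon to oxygen in an acylsilane. The starting molecule, `C[SiH:3](C)[C:9](=[O:4])c1cccc(Cl)c1`, has silicon and the ring as the two substituents of the carbonyl group, and the ring carbons on either side of the point of attachment each carry hydrogen. The product, `C[SiH:3](C)[O:4][C:9]c1cccc(Cl)c1`, is a carbene: as drawn, C9 has two bonds, one to O4 and one to the ring, and no hydrogen. Si3-C9 breaks and Si3-O4 forms. C9-O4 drops to a single bond. O4, a terminal oxygen in the starting molecule, stands between Si3 and C9 in the product, as the oxygen of a silyl ether linkage. Barriers are heights above the reactant at its lowest located minimum; the structures are the gas-phase ones throughout, and a solvent model is laid on them in single-point calculations; every barrier here is an electronic energy at B3LYP-D3(BJ)/def2-SVP. This step has a barrier of 36.5 kcal/mol in the gas phase and one of 37.7 kcal/mol in a conductor-like polarizable continuum model of acetonitrile, a shift of +1.2 kcal/mol with the change of medium. Across the 105 steps counted in this class, the shifts centre on a median of +1.0 kcal/mol, with eight of ten inside +0.2 kcal/mol to +1.7 kcal/mol; this step, itself counted, lies within that span. When a further step of the class is taken up, the barrier in the gas phase plus 1.0 kcal/mol serves as the estimate of the one in the conductor-like model of acetonitrile; the margin on that is 0.8 kcal/mol (so far does the span reach from its median); what the margin covers is the shift's spread among the counted steps, not a model's error; more than half of the median shift is margin here (0.8 kcal/mol of 1.0 kcal/mol): the direction carries to a further step, the size much less so. With this step's own numbers the rule reads 36.5 kcal/mol plus 1.0 kcal/mol, or 37.5 kcal/mol, beside 37.7 kcal/mol computed in the conductor-like model of acetonitrile; the gap, 0.2 kcal/mol, lies inside the margin; with nothing added the gap would be 1.2 kcal/mol. With the geometries unchanged, a better level, ωB97M-V/def2-TZVP, gives this step a gas-phase barrier of 29.5 kcal/mol.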